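Here is what the forecaster saw, and you should read it the same way: `C(c1n2c(nc1C(C)(C)C)n(c(c(c2=O)-c1cc(OC)ccc1)C)Cc1ccccc1F)[N:5](CC1CCCCC1)CCC[CH2:8][Br:2]>>c1(C[N+:5]2(CC3CCCCC3)CCC[CH2:8]2)c(C(C)(C)C)nc2n1c(=O)c(-c1cccc(OC)c1)c(C)n2Cc1c(F)cccc1.[Br-:2]`. The forecaster reasoned that a neutral molecule would give a cation and a bromide ion, and it judged that this charge separation would be the main cost. As drawn, the step is a displacement of bromide by an amine of the same chain, which closes a ring.

What could soften that cost? The forecaster argued that few chain rotors would freeze, and it thought that bromide would leave readily as a good, polarisable group. It expected a primary carbon at C8 to help, and a fairly basic nitrogen at N5 should help as well. The forecaster expected the large polarisable framework to ease the departure of bromide.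

And what would pull the other way? The forecaster reasoned that the fused ring would draw slightly on the lone pair of N5, which should reduce its nucleophilicity a little. It thought that the five-membered closure would keep N5, C8 and Br2 out of a straight line. The forecaster judged the barrier from the balance of all these effects.

What about the lengths? The forecaster reasoned that poorly stabilised ions should leave C8-Br2 well stretched at the transition state. It pictured N5-C8 as fairly advanced there, and it thought that the small ring would favour a longer forming bond than an open system would show.

Now open the calculation. Behind the energies and coordinates stands a neural network potential named OrbMol v2. Numbers mean gas-phase free energy (298 K and 1 atm, Grimme's treatment of low modes), measured from the minimum at the start of the path, if nothing else is said.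

So how high is the climb? The step comes out at a barrier of 20.5 kcal/mol. The blind guess of 25.0 kcal/mol for the barrier was 4.5 kcal/mol too high. For the overall balance of the step, you have a reaction energy of -1.5 kcal/mol between the two end minima, with the products still together as an ion pair. The barrier comes from a single starting conformer.

Two bonds change in the step as drawn: N5-C8 forms and C8-Br2 breaks. What do they look like at the saddle point? Bond orders are of Wiberg's kind, computed with GFN2-xTB. The saddle point has an N5-C8 bond order of 0.30 at the saddle point and a C8-Br2 bond order of 0.57.

Take the distances next, with N5-C8 as your opening case. In the product you find an N5-C8 length of 1.52 Å at the product end of the path, and at the saddle point you find N5-C8 at 2.13 Å at the saddle. The guess of 2.08 Å for N5-C8 was 0.05 Å too short.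

And the bond to bromine? In the reactant you find C8-Br2 of length 1.96 Å in the path's first minimum, and at the transition state you find C8-Br2 of length 2.46 Å at the saddle. The forecast of 2.60 Å for C8-Br2 came out 0.14 Å too long. The potential approximates ωB97M-V/def2-TZVPD.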